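Two bonds are at stake in `C[N:2]1C(=O)[C:1](O)=[CH:4][C:6]1=O>>C[N:2]1C(=O)[C:1]1(O)[CH:4]=[C:6]=O`: N2-C1 has to be made and N2-C6 has to be broken. What is called its class here: steps of two public data sets, computed anew, whose bonds form, break and change in order between the same elements and in the same pattern as this one's.

The reactant is a maleimide, a five-membered cyclic imide. N2 carries a methyl group and stands between two carbonyl carbons, C6 and one that bears no label. From that unlabelled carbonyl carbon the ring runs on to C1, which bears a hydroxyl group. C1 is double-bonded to C4, which bears one hydrogen, and C4 is joined to C6, closing the ring. So N2 begins with three bonds to carbon: one to the methyl carbon, one to the unlabelled carbonyl carbon and one to C6. The methyl group and the unlabelled carbonyl group stay attached to N2 throughout, and neither has a bond among those that change.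

In this one step N2 leaves C6, the carbonyl carbon, and bonds to C1, the hydroxyl-bearing end of the carbon-carbon double bond. The C1-C4 bond drops to a single bond, and the C6-C4 bond rises to a double bond. At the saddle point the reacting atoms N2, C1, C4 and C6 form a ring of four atoms.

What is new in the product is a three-membered ring, an aziridinone, made up of N2, C1 and the unlabelled carbonyl carbon, and a ketene chain on C1. C1 now bears the hydroxyl group and C4, while C6 has double bonds to C4 and to its oxygen.

Both barriers are electronic energies in the gas phase, counted from the minimum at the reactant end of the path, on geometries from B3LYP-D3(BJ)/def2-SVP. The barrier of this step: 75.9 kcal/mol at B3LYP/def2-SVP; 77.2 kcal/mol at B3LYP-D3(BJ)/def2-SVP; the move, +1.3 kcal/mol. The class's own record, 181 steps computed alike: a median move of -0.4 kcal/mol, eight of ten from -1.1 kcal/mol to +0.1 kcal/mol: this step lies over the upper end of that span. Between B3LYP/def2-SVP and B3LYP-D3(BJ)/def2-SVP the class's median move is small, -0.4 kcal/mol: on a next step of this class computed alike it is the allowance that counts: 0.7 kcal/mol around the barrier at B3LYP/def2-SVP with the median added, as in eight of ten or more of these steps. This step's own sum, 75.5 kcal/mol, misses its barrier at B3LYP-D3(BJ)/def2-SVP by 1.7 kcal/mol: more than the allowance; taken as it is, the barrier at B3LYP/def2-SVP misses that at B3LYP-D3(BJ)/def2-SVP by 1.3 kcal/mol; this step is one of the 181 steps counted.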